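Student: In this ring closure of a silyloxy triene, how does the new carbon-carbon bond come about along the path, and how high is the barrier?

Let us start from the drawing. The reactant is `C[Si](C)(C)O[C:4](/[CH:2]=[CH:5]\[CH:3]=[CH2:8])=[CH2:7]`. It is an open chain of six labelled carbons, running C7, C4, C2, C5, C3, C8. The two ends, C7 and C8, are both terminal methylene carbons. C4, the neighbour of C7, carries the trimethylsilyloxy group through its oxygen; the silicon holds three methyl groups and takes no part in the bond changes. C2, C5 and C3 each carry one hydrogen. The middle double bond is drawn so that both arms of the chain lie on the same side of it.

The product is `C[Si](C)(C)O[C:4]1=[CH:2][CH:5]=[CH:3][CH2:8][CH2:7]1`. Here C8-C7 forms, and the chain has become a six-membered ring. Compare the two drawings for the other bonds. C8-C3 drops to a single bond, C5-C2 drops to a single bond, and C4-C7 drops to a single bond. In exchange, C3-C5 rises to a double bond and C2-C4 rises to a double bond. The oxygen stays on C4 throughout.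

That leaves several things which the drawings cannot tell. How far apart are C7 and C8 at the points along the way? Where on the path does the transition state lie? Does the path have one stage or several? And how high is the climb?

Two conventions are needed for what comes next. For energies, barriers are counted from the minimum at the reactant end of the path; unless something else is named they are given in electronic energy, in the gas phase, at B3LYP-D3(BJ)/def2-SVP. For the bonds, the charges are IAO charges and the bond orders are of Wiberg's kind, in the IAO basis.

Now walk along the path from the reactant end, and keep your eye on the two methylene ends. In the calculation, 4% into the stretch of the path in which the bonds change, the electronic energy at B3LYP-D3(BJ)/def2-SVP in the gas phase stands at 9.1 kcal/mol above the minimum at the reactant end of the path; C8-C7 is 2.75 Å long (bond order 0.08).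

The next thing to ask is where the top of the path lies. On the same scale, the transition state comes at 46% of the stretch of the path in which the bonds change. As a description of that place, judged by how far the bond changes have come, the transition state is central. For the new bond itself, C8-C7 is half changed at 52% of the stretch of the path in which the bonds change. As to the shape of the whole route, the path runs in one stage.

Now to your question about the height. The path's own top corresponds to a barrier in electronic energy above the minimum at the reactant end of the path at B3LYP-D3(BJ)/def2-SVP in the gas phase that comes to 20.4 kcal/mol. A second energy evaluation on the same geometries yields a barrier in electronic energy above the minimum at the reactant end of the path at ωB97M-V/def2-TZVP//B3LYP-D3(BJ)/def2-SVP in the gas phase that comes to 23.8 kcal/mol.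

Finally, look at the two methylene carbons once more, this time on the product side of the top, where 75% into the stretch of the path in which the bonds change, the electronic energy at B3LYP-D3(BJ)/def2-SVP in the gas phase stands at 9.2 kcal/mol above the minimum at the reactant end of the path; C8-C7 is 1.94 Å long (bond order 0.82).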